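I begin with what the forecaster could see. It saw the structures, the bonds that change, the level and the medium. It saw no number of the calculation. So I look at the same drawing. Here it is: `CCOC(=O)C[N:7](C)C.[CH3:6][Br:8]>>CCOC(=O)C[N+:7](C)(C)[CH3:6].[Br-:8]`. The step drawn here, read from left to right, is a Menshutkin reaction (an amine with an alkyl halide). Partner A is `CCOC(=O)C[N:7](C)C`, which bears N7, and partner B is `[CH3:6][Br:8]`, which bears C6 and Br8.

Now I read the drawing. N7 carries two methyl groups and a methylene. That methylene is joined to the carbonyl carbon of the ethyl ester group. C6 is a methyl carbon bonded to Br8. N7-C6 forms. C6-Br8 breaks. On the right, N7 bears a formal positive charge and Br8 stands alone as a bromide anion. That is all the drawing gives me.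

Next I follow the forecaster. The forecaster reasoned that the ester group would weaken the nitrogen as a nucleophile through the methylene. It expected that effect to push the barrier up somewhat. The forecaster judged that the methyl carbon would offer minimal resistance to the attack. It guessed a figure for the barrier on those lines. It expected the carbon-bromine bond to be stretched beyond its normal length. It expected the nitrogen-carbon bond to be still long, and it guessed a figure for each. The forecaster reasoned that bond breaking and charge development should be balanced with bond formation. It concluded that the transition state would be central.

Now I commit to an order for my questions: path, lengths, bond orders, charges, orbitals, energy.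

What kind of path is this? The path runs in one stage. The optimised saddle point has a single imaginary frequency of 454i cm-1 and an angle N7-C6-Br8 of 180° at the transition state. Of the stretching of the two forming and breaking bonds in the imaginary mode, N7-C6 makes up 58%, and of the stretching of the two forming and breaking bonds in the imaginary mode, C6-Br8 makes up 42%.

The new bond comes next. I take two points of the path: N7-C6 measuring 1.51 Å at the product end of the path and N7-C6 measuring 2.22 Å at the transition state. The forecast of 2.15 Å for N7-C6 is 0.07 Å shorter than the calculated value and counts as a hit.

The bond that breaks gets the same look. Here I have C6-Br8 measuring 1.98 Å at the reactant end of the path and C6-Br8 measuring 2.35 Å at the transition state. The forecast of 2.45 Å for C6-Br8 is 0.10 Å longer than the calculated value and counts as a hit.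

That settles the lengths. I move on to bonding. The bond orders are of Wiberg's kind, in the IAO basis and the charges are IAO charges, at B3LYP-D3(BJ)/ma-def2-SVP (with p functions on hydrogen). At the saddle point I read a bond order of 0.31 for N7-C6 at the transition state and a bond order of 0.59 for C6-Br8. N7-C6 stands at 31% of its change in bond order, and C6-Br8 stands at 40% of its change in bond order. On average the two forming and breaking bonds stand at 36% of their change in bond order. The blind forecast that the transition state would be central does not hold: the saddle point is early.

Where does the charge sit? I set each atom's two values side by side. The calculation has N7 with a charge of -0.23 e at the reactant end of the path and N7 with a charge of -0.13 e at the transition state. The methyl carbon shows C6 with a charge of -0.39 e at the reactant end of the path and C6 with a charge of -0.27 e at the transition state. The halogen shows Br8 with a charge of -0.14 e at the reactant end of the path and Br8 with a charge of -0.54 e at the transition state. Counted over whole molecules, partner A has given up 0.26 e of charge at the transition state, and partner B has taken up 0.26 e of charge at the transition state.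

Now the frontier orbitals. I line up the HOMO of partner A at -5.9 eV at B3LYP-D3(BJ)/ma-def2-SVP (with p functions on hydrogen) and the LUMO of partner B at -0.6 eV at B3LYP-D3(BJ)/ma-def2-SVP (with p functions on hydrogen). The other pairing has the HOMO of partner B at -7.8 eV at B3LYP-D3(BJ)/ma-def2-SVP (with p functions on hydrogen) and the LUMO of partner A at -0.2 eV at B3LYP-D3(BJ)/ma-def2-SVP (with p functions on hydrogen). The gap from the HOMO of partner B to the LUMO of partner A at B3LYP-D3(BJ)/ma-def2-SVP (with p functions on hydrogen), 7.6 eV, is larger than the gap from the HOMO of partner A to the LUMO of partner B at B3LYP-D3(BJ)/ma-def2-SVP (with p functions on hydrogen), 5.3 eV.

Energy is the one question left. The level is ωB97M-V/def2-TZVP//B3LYP-D3(BJ)/ma-def2-SVP (with p functions on hydrogen) in a conductor-like polarizable continuum model of acetonitrile and the energies are given in electronic energy, unless something else is named; a barrier is counted from the separated molecules; the geometries were optimised in that medium too. I take the overall step before the climb. Across it the calculation has a reaction energy of -21.3 kcal/mol in electronic energy between the separate, relaxed molecules of the two sides at ωB97M-V/def2-TZVP//B3LYP-D3(BJ)/ma-def2-SVP (with p functions on hydrogen) in a conductor-like polarizable continuum model of acetonitrile.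

Now the climb itself. The barrier in electronic energy above the separated molecules in a conductor-like polarizable continuum model of acetonitrile, always with the saddle point and the minima on both sides as optimised at B3LYP-D3(BJ)/ma-def2-SVP (with p functions on hydrogen), comes to 5.4 kcal/mol at B3LYP-D3(BJ)/ma-def2-SVP (with p functions on hydrogen), 6.2 kcal/mol at B3LYP-D3(BJ)/def2-TZVP, 10.1 kcal/mol at M06-2X/def2-TZVP, 8.7 kcal/mol at PBE0-D3(BJ)/def2-TZVP and 10.8 kcal/mol at ωB97M-V/def2-TZVP. The blind forecast of 23.0 kcal/mol for the barrier in electronic energy above the separated molecules at ωB97M-V/def2-TZVP//B3LYP-D3(BJ)/ma-def2-SVP (with p functions on hydrogen) in a conductor-like polarizable continuum model of acetonitrile lies 12.2 kcal/mol over the calculated value.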